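Nothing here gets taken on trust, so start with what is drawn: `N#Cc1cccc([C:6]#[N+:7][O-:5])c1.CO[C:1]#[CH:8]>>CO[c:1]1[o:5][n:7][c:6](-c2cccc(C#N)c2)[cH:8]1`. On the left, C6 carries a benzene ring, and that ring holds a cyano group in the meta position. C6 is triple-bonded to N7, which bears a formal positive charge. N7 is bonded to O5, which bears a formal negative charge. In the other molecule a triple bond joins C1 and C8. C1 carries a methoxy group, and C8 carries a hydrogen atom.

The step drawn here, read from left to right, is a 1,3-dipolar cycloaddition of a nitrile oxide to an alkyne.

The drawing settles which ends meet: O5 goes to the carbon with the methoxy group, and C6 goes to the carbon with the hydrogen. C6-C8 and O5-C1 are the two new bonds. The drawn product holds a ring of five atoms. Both triple bonds of the left side are gone from that ring, and so are the formal charges on N7 and O5. Every atom on the left reappears on the right, and the cyano group stands on the benzene ring as it did. What the drawing leaves open is the path.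

What follows is electronic energy at B3LYP-D3(BJ)/def2-SVP in the gas phase wherever nothing else is named, with each barrier counted from the complex of the two partners. The bond orders are of Wiberg's kind, in the IAO basis.

Where on the path does the transition state lie? The transition state lies at 16% of the stretch of the path in which the bonds change. What separates C6 from C8, and O5 from C1, at that place on the path? 16% into the stretch of the path in which the bonds change, the electronic energy at B3LYP-D3(BJ)/def2-SVP in the gas phase stands at 14.6 kcal/mol above the complex of the two partners; C6-C8 is 2.16 Å long (bond order 0.28), O5-C1 is 2.76 Å long (0.12).

How high is the barrier? The calculation gives a barrier of 14.6 kcal/mol in electronic energy above the complex of the two partners at B3LYP-D3(BJ)/def2-SVP in the gas phase. Beside it stands a barrier of 18.6 kcal/mol in electronic energy above the complex of the two partners at ωB97M-V/def2-TZVP//B3LYP-D3(BJ)/def2-SVP in the gas phase.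

Do the two new bonds change as a pair, or one after the other? Along the path C6-C8 changes before O5-C1. At which point of the stretch does C6-C8 reach the midpoint of its change? C6-C8 reaches half of its change at 32% of the stretch of the path in which the bonds change. And O5-C1? O5-C1 reaches half of its change at 66% of that stretch. Along the path the bonds change in one stage.

And what do C6-C8 and O5-C1 look like close to the end of that stretch? 99% into the stretch of the path in which the bonds change, the electronic energy at B3LYP-D3(BJ)/def2-SVP in the gas phase stands at 76.8 kcal/mol below the complex of the two partners; C6-C8 is 1.45 Å long (bond order 1.20), O5-C1 is 1.44 Å long (1.04).

At 99% of that stretch the path is not yet at its end: the energy there lies 7.9 kcal/mol above the minimum at the product end of the path. The calculation gives a reaction energy in electronic energy between the minima at the two ends of the path at B3LYP-D3(BJ)/def2-SVP in the gas phase that comes to -84.7 kcal/mol.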